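Let us put the two structures on the board, `CN(C)C(=O)[C:4](=[O:9])[CH2:2][Si:3](C)(C)C` on the left and `CN(C)C(=O)[C:4]([O:9][Si:3](C)(C)C)=[CH2:2]` on the right, and begin where the forecaster began. The forecaster reasoned that the trimethylsilyl group would travel within one molecule, from the methylene carbon to the ketone oxygen. It reasoned that nothing leaves and nothing is added, so silicon would have to bridge both atoms at once. The forecaster pictured silicon with a fifth neighbour at that point, and it expected the angle at silicon to be squeezed away from its usual value. That squeezing should cost energy, in the forecaster's view. The forecaster argued that silicon takes a fifth neighbour readily and has an affinity for oxygen, so the cost should stay within bounds. From these two opposing thoughts the forecaster inferred its value for the barrier.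

On the look of the saddle point there were again two thoughts. The forecaster thought that a release of energy would push the transition state toward the reactant side. It reasoned that the cyclic arrangement would force both partial bonds to be developed at once, so the saddle should lie in the central region. For the distances the forecaster expected a stretched bond from silicon to carbon, and it expected a silicon to oxygen contact still longer than in a finished silyl ether.

Before any number, we read off the drawing what has to happen. Si3 is bonded to the methylene carbon C2, C2 to the ketone carbon C4, and C4 carries O9 as well as the dimethylamide group. In the product Si3 sits on O9. So Si3-O9 forms and Si3-C2 breaks. Meanwhile C2-C4 rises to a double bond, and C4-O9 drops to a single bond. The dimethylamide group is drawn the same on both sides.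

Now we turn to the geometry, starting with the bond to carbon. The optimised path begins with Si3-C2 at 1.93 Å at the reactant end of the path, and at the saddle point we find Si3-C2 at 2.31 Å at the transition state. On this distance, the forecast of 2.35 Å for Si3-C2 is 0.04 Å longer than the calculated value and counts as a hit. Next we look at the contact to oxygen. The calculation has Si3-O9 at 2.03 Å, and the path finishes with Si3-O9 at 1.71 Å at the product end of the path. The blind forecast of 2.05 Å for Si3-O9 at the transition state is 0.02 Å longer than the calculated value and counts as a hit.

Distances tell us where the atoms are; for how much bonding there is we need another measure, and a word on definitions: by bond order is meant the Wiberg bond order in the IAO basis, by charge the IAO charge, at B3LYP-D3(BJ)/def2-SVP. Around silicon the saddle point shows Si3-O9 with a bond order of 0.36 at the transition state and Si3-C2 with a bond order of 0.34. In the carbon and oxygen backbone we find C2-C4 with a bond order of 1.42 and C4-O9 with a bond order of 1.35. Counted as progress, Si3-O9 has made 48% of its change in bond order, and Si3-C2 has made 58% of its change in bond order. In the calculation, on average the two forming and breaking bonds stand at 53% of their change in bond order, and along the path the bonds change in one stage. As for where the saddle point sits, the blind forecast that the transition state would be central holds: the transition state is central.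

The charges are worth a line on the board as well. Silicon goes from a charge of 1.13 e on Si3 at the reactant end of the path to a charge of 1.21 e on Si3 at the transition state. For oxygen we write a charge of -0.42 e on O9 at the reactant end of the path beside a charge of -0.53 e on O9 at the transition state. For the methylene carbon we write a charge of -0.57 e on C2 at the reactant end of the path beside a charge of -0.50 e on C2 at the transition state.

What remains is the energy, and here we fix our convention: energies are given in electronic energy with zero-point energy at B3LYP-D3(BJ)/def2-TZVP//B3LYP-D3(BJ)/def2-SVP in the gas phase, unless something else is named, and a barrier is counted from the reactant at its lowest located minimum. For the balance between the two sides we get a reaction energy in electronic energy with zero-point energy between the separate, relaxed molecules of the two sides at B3LYP-D3(BJ)/def2-TZVP//B3LYP-D3(BJ)/def2-SVP in the gas phase that comes to -10.9 kcal/mol. How does the surrounding medium act on the climb? In the polar continuum, going from the gas phase to the SMD (solvation model based on density) continuum model of acetonitrile at B3LYP-D3(BJ)/def2-SVP, in electronic energy, moves the barrier, counted from the reactant at its lowest located minimum, by 0.0 kcal/mol, which counts as about the same. In the other one, going from the gas phase to the SMD (solvation model based on density) continuum model of toluene at B3LYP-D3(BJ)/def2-SVP, in electronic energy, moves the barrier, counted from the reactant at its lowest located minimum, by 0.1 kcal/mol, which counts as about the same. Then the height itself, across the methods we have: on the geometries optimised at B3LYP-D3(BJ)/def2-SVP, the saddle point's and those of the minima on both sides, the barrier in electronic energy with zero-point energy above the reactant at its lowest located minimum in the gas phase comes to 35.3 kcal/mol at B3LYP-D3(BJ)/def2-SVP, 35.3 kcal/mol at M06-2X/6-311+G(d,p), 32.4 kcal/mol at M06-2X/def2-TZVP, 36.9 kcal/mol at ωB97X-D/6-311+G(d,p) and 33.2 kcal/mol at B3LYP-D3(BJ)/def2-TZVP. Against that last entry, the blind forecast of 30.0 kcal/mol for the barrier in electronic energy with zero-point energy above the reactant at its lowest located minimum at B3LYP-D3(BJ)/def2-TZVP//B3LYP-D3(BJ)/def2-SVP in the gas phase lies 3.2 kcal/mol under the calculated value.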